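The terminal alkyne `COC(=O)OC[C:1]#[CH:4]` has a hydrogen on C4 and a methylene group on C1, and that methylene group is attached through oxygen to the carbonyl carbon of a methyl carbonate. Its partner `C[S:7][OH:3]` is a sulfenic acid: S7 bears a methyl group and O3, and O3 bears H3. The product on the other side is `COC(=O)OC[C:1](=[CH2:4])[S@@:7](C)=[O:3]`. As drawn, from left to right, this step is a syn addition of a sulfenic acid to an alkyne over five centres, giving the vinyl sulfoxide. The new bonds are C4-H3 and C1-S7, and the bond that is gone is O3-H3. H3 passes from O3 to C4, the terminal alkyne carbon, and S7 attaches to C1, the alkyne carbon that bears the methylene group. The triple bond between C1 and C4 is drawn as a double bond in the product, where C4 is a methylene end carrying two hydrogens. Around C1 the product has S7, the methylene group of the carbonate side chain and the doubly bonded C4. S7 in the product is bonded to C1, to its methyl group and to O3, and the sulfur-oxygen bond, single in the acid, is drawn double in the sulfoxide. The drawing gives S7 a defined configuration. All energies are electronic energies in the gas phase; the geometries come from B3LYP-D3(BJ)/def2-SVP and stay the same at both levels; a reaction energy is the difference between the separate, relaxed molecules of the two sides. For this step the calculation gives a reaction energy of -22.5 kcal/mol at B3LYP/def2-SVP and of -30.1 kcal/mol at B3LYP-D3(BJ)/def2-SVP; that is a shift of -7.6 kcal/mol. Over 289 counted steps of this class, the shift has a median of -7.2 kcal/mol, eight of ten from -9.7 kcal/mol to -5.6 kcal/mol; among those counted, this step lies inside that span. Given a further step of the class, the class's rule gives its reaction energy at B3LYP-D3(BJ)/def2-SVP as the one at B3LYP/def2-SVP less 7.2 kcal/mol, give or take 2.5 kcal/mol, as far as that span reaches from the median; what the margin covers is the shift's spread among the counted steps, not the error of either level. Worked on this step, -22.5 kcal/mol less 7.2 kcal/mol makes -29.7 kcal/mol; the calculation at B3LYP-D3(BJ)/def2-SVP has -30.1 kcal/mol; the difference, 0.4 kcal/mol, is inside the margin.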